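Which bonds have to be made and which broken in `C[C:8]#[N+:2][O-:7].CC/[CH:6]=[N:5]/C>>CC[C@@H:6]1[O:7][N:2]=[C:8](C)[N:5]1C`? C8-N5 and O7-C6 are the two new bonds, and they close the ring of the product. Nothing is drawn as broken outright: N5-C6 drops to a single bond, and C8-N2, triple on the left, stands double on the right. The step drawn here, read from left to right, is a 1,3-dipolar cycloaddition of a nitrile oxide to an imine.

What has to be known about the path? At the saddle point the reacting atoms form a ring of five atoms. That structure and the minima on both sides were optimised at B3LYP-D3(BJ)/def2-SVP, and every other level here is a single point on those geometries. Three things are open. How high is the saddle point, how low do the products lie, and how much of each number belongs to the level?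

For a start, unless the sentence names something else, read every energy as electronic energy at B3LYP-D3(BJ)/def2-SVP in the gas phase and every barrier as measured from the separated molecules. What is the barrier, then? The calculation finds an 8.7 kcal/mol barrier in electronic energy above the separated molecules at B3LYP-D3(BJ)/def2-SVP in the gas phase. And what lies between the two sides? The step comes out with a reaction energy that comes to -41.4 kcal/mol in electronic energy between the separate, relaxed molecules of the two sides at B3LYP-D3(BJ)/def2-SVP in the gas phase.

A careful reader will ask what a change of basis set alone does to these numbers. A single point on the same geometries gives a 7.3 kcal/mol barrier in electronic energy above the separated molecules at B3LYP-D3(BJ)/6-31G(d)//B3LYP-D3(BJ)/def2-SVP in the gas phase. For the whole step it gives a reaction energy that comes to -43.3 kcal/mol in electronic energy between the separate, relaxed molecules of the two sides at B3LYP-D3(BJ)/6-31G(d)//B3LYP-D3(BJ)/def2-SVP in the gas phase. How large is the shift in the barrier? Going from B3LYP-D3(BJ)/def2-SVP to B3LYP-D3(BJ)/6-31G(d)//B3LYP-D3(BJ)/def2-SVP, in electronic energy in the gas phase, lowers the barrier, counted from the separated molecules, by 1.4 kcal/mol.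

Now keep the basis set of the geometry's own level and change the functional. What is the barrier now? Single points on those geometries yield an 11.9 kcal/mol barrier in electronic energy above the separated molecules at ωB97X-D/def2-SVP//B3LYP-D3(BJ)/def2-SVP in the gas phase. The two sides are then separated by a reaction energy that comes to -47.7 kcal/mol in electronic energy between the separate, relaxed molecules of the two sides at ωB97X-D/def2-SVP//B3LYP-D3(BJ)/def2-SVP in the gas phase. Again the shift has to be stated. Going from B3LYP-D3(BJ)/def2-SVP to ωB97X-D/def2-SVP//B3LYP-D3(BJ)/def2-SVP, in electronic energy in the gas phase, raises the barrier, counted from the separated molecules, by 3.2 kcal/mol.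

Next, hold that functional and change the basis set. Single points on the same geometries then yield a 14.0 kcal/mol barrier in electronic energy above the separated molecules at ωB97X-D/def2-TZVP//B3LYP-D3(BJ)/def2-SVP in the gas phase. Across the step stands a reaction energy that comes to -42.9 kcal/mol in electronic energy between the separate, relaxed molecules of the two sides at ωB97X-D/def2-TZVP//B3LYP-D3(BJ)/def2-SVP in the gas phase. And the shift? Going from B3LYP-D3(BJ)/def2-SVP to ωB97X-D/def2-TZVP//B3LYP-D3(BJ)/def2-SVP, in electronic energy in the gas phase, raises the barrier, counted from the separated molecules, by 5.3 kcal/mol.

One question remains: what does a further functional give on that same basis set? Single points on those geometries yield a 14.5 kcal/mol barrier in electronic energy above the separated molecules at M06-2X/def2-TZVP//B3LYP-D3(BJ)/def2-SVP in the gas phase. Across the step stands a reaction energy that comes to -43.6 kcal/mol in electronic energy between the separate, relaxed molecules of the two sides at M06-2X/def2-TZVP//B3LYP-D3(BJ)/def2-SVP in the gas phase. What is the last shift? Going from B3LYP-D3(BJ)/def2-SVP to M06-2X/def2-TZVP//B3LYP-D3(BJ)/def2-SVP, in electronic energy in the gas phase, raises the barrier, counted from the separated molecules, by 5.8 kcal/mol.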